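`C[S:9][O:8][CH2:3][C:7]#[C:6]c1ccco1`

The ring in which the bonds change has five atoms, S9, O8, C3, C7 and C6, in this reaction: `C[S:9][O:8][CH2:3][C:7]#[C:6]c1ccco1>>C[S@@:9](=[O:8])[C:6](c1ccco1)=[C:7]=[CH2:3]`. In the starting molecule, a methyl group sits on the sulfur S9, which is singly bonded to the oxygen O8. O8 is joined to C3, a methylene carbon carrying two hydrogens, and C3 is joined to C7, one end of an alkyne. The other alkyne carbon, C6, carries a furan ring, attached through the ring carbon next to the furan oxygen. C6 and S9 have no bond between them in the starting molecule, and they are the two atoms that close the ring of five. In the reaction the new bond C6-S9 forms, and C3-O8 breaks, leaving O8 on sulfur alone. O8-S9 rises to a double bond, and S9 is now a sulfoxide sulfur bearing the methyl group, O8 and C6. C6-C7 drops to a double bond and C7-C3 rises to a double bond. The product is an allene with a methylene end at C3 and with the furan ring and the sulfur on C6.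

35 reactions that we have computed ourselves make up a card (a summary in numbers, counted over reactions of one class) of this reaction's class: each is, as drawn, a [2,3]-sigmatropic rearrangement of a propargylic sulfenate to an allenyl sulfoxide; without exception they start from a propargylic methanesulfenate with a group on the alkyne's end carbon or the carbon that bears oxygen, or a propargylic sulfenate with a group on the alkyne's end carbon and a CH2 group on sulfur. At ωB97M-V/def2-TZVP//B3LYP-D3(BJ)/def2-SVP in the gas phase, all energies are electronic; a barrier counts from the minimum at the reactant end of the path. The card's median barrier is 22.0 kcal/mol, and eight of ten of its barriers lie between 15.6 kcal/mol and 23.9 kcal/mol. As an estimate for a member left out, the median of the others has a mean absolute error of 1.9 kcal/mol; for 74% of the members it lies within two kcal/mol. For this reaction the estimate, the median of the other members, is 22.1 kcal/mol. 21.2 kcal/mol is the barrier from this reaction's own calculation. This reaction's barrier falls inside the span of eight of ten of the card's barriers. 0.9 kcal/mol too high: so the estimate came out, a miss smaller than the card's mean error of 1.9 kcal/mol. At the saddle point, C6-S9 measures 2.08 Å to 2.57 Å in eight of ten of the card's reactions, 2.31 Å by the card's estimate and 2.25 Å in the calculation; C3-O8 measures 1.77 Å to 1.97 Å in eight of ten of the card's reactions, 1.93 Å by the card's estimate and 1.85 Å in the calculation.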